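`C/[N+:4]([CH2-:8])=[CH:3]\c1ccc(F)cc1.Cl[C:7]#[CH:5]>>C[N:4]1[CH2:8][C:7](Cl)=[CH:5][C@@H:3]1c1ccc(F)cc1`

`C=C/[CH:3]=[N+:4](\C)[CH2-:8].Cl[C:7]#[CH:5]>>C=C[C@@H:3]1[N:4](C)[CH2:8][C:7](Cl)=[CH:5]1`

Taken from left to right as drawn, each of the two reactions is a 1,3-dipolar cycloaddition of an azomethine ylide to an alkyne.

Swap one group on C3 and the 4-fluorophenyl member becomes the vinyl member: the 4-fluorophenyl ring on that carbon is replaced by a vinyl group. On the left-hand side of each reaction stand two molecules. One is the azomethine ylide, a chain C3, N4, C8 with C3 double-bonded to N4, a methyl group and a positive charge on N4, and a negative charge on the methylene end C8. The other is the alkyne, with hydrogen on C5, chlorine on C7 and a triple bond between them. On the right-hand side stands one molecule with a ring of five atoms: N4, C8, C7, C5, C3. It has two bonds that the left-hand side lacks, C3-C5 and C8-C7, and these close the ring. C3-N4 drops to a single bond, and C5-C7 is now a double bond. The charges on N4 and C8 are gone. None of the atom pairs bonded on the left comes apart. The changed group sits on C3 on both sides, directly on an atom whose bonds change: on the left at the double-bonded end of the ylide, on the right on the ring carbon between N4 and C5.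

For both members the reaction energy is taken between the separate, relaxed molecules of the two sides, right-hand side less left-hand side; reactants and products keep the structures optimised at B3LYP-D3(BJ)/def2-SVP, at whichever level their energy is computed; the reaction energies compared are electronic ones, for the gas phase; two reaction energies within 1.0 kcal/mol of each other are too close to call; otherwise the more negative one is named as the lower.

For the reaction energy at B3LYP/def2-SVP the calculation returns -85.2 kcal/mol for the 4-fluorophenyl member and -78.1 kcal/mol for the vinyl member: the 4-fluorophenyl member is lower in reaction energy by 7.1 kcal/mol.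

The 4-fluorophenyl member's reaction energy at B3LYP-D3(BJ)/def2-SVP amounts to -91.7 kcal/mol, the vinyl member's to -84.7 kcal/mol; the two differ by 7.0 kcal/mol, with the 4-fluorophenyl member the lower.

The difference, the vinyl member's reaction energy less the 4-fluorophenyl member's, is itself a reaction energy: that of a formal exchange, the vinyl member's reaction run forwards and the 4-fluorophenyl member's run backwards.

As the level changes, the 4-fluorophenyl member's reaction energy shifts by -6.5 kcal/mol, the vinyl member's by -6.6 kcal/mol: the difference goes from +7.1 kcal/mol to +7.0 kcal/mol, a change of 0.1 kcal/mol.

The count for this class covers 876 pairs built from 582 reactions: a pair's difference changes by a median of 0.6 kcal/mol, against 7.5 kcal/mol for a reaction energy alone, both as sizes; in eight pairs out of ten the change is 1.2 kcal/mol or less; for the 784 pairs that can be ranked at B3LYP/def2-SVP, the ranking at B3LYP-D3(BJ)/def2-SVP is the same in 755, reversed in none and too close to call in 29; this pair is one of the pairs counted for the class.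

For a pair of the class that was not counted, the difference at B3LYP/def2-SVP serves as the estimate at B3LYP-D3(BJ)/def2-SVP, to within 1.2 kcal/mol eight times out of ten; in 755 of the 784 ranked pairs the lower member stays the same; a difference changes by 0.6 kcal/mol in the median, a reaction energy on its own shifts by 7.5 kcal/mol: at least twice as much; the counts compare one setting with the other and give no verdict on either level.

The rule, applied to this pair, misses by 0.1 kcal/mol, within the 1.2 kcal/mol allowed; at B3LYP/def2-SVP as at B3LYP-D3(BJ)/def2-SVP, the lower reaction energy belongs to the 4-fluorophenyl member.

How often such an estimate holds was counted on some computed cases of the class; for further cases it may hold less often.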